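`C[Si](C)(C)[C@H:1]1[CH:4]=[C:8](C(F)(F)F)[O:7]1`

Start with the bonds that have to change, class. O7-C1 breaks, and that is the one bond the drawing takes away; every other pair of atoms joined on the left stays joined on the right. Here is the step as drawn: `C[Si](C)(C)[C@H:1]1[CH:4]=[C:8](C(F)(F)F)[O:7]1>>C[Si](C)(C)/[CH:1]=[CH:4]/[C:8](C(F)(F)F)=[O:7]`. 

As drawn, from left to right, this step is a four-electron ring opening of a 2H-oxete.

Read the left side with me. You have a four-membered ring made of C1, C4, C8 and O7. C1 bears a hydrogen and the trimethylsilyl group, and it is the stereocentre of the molecule. C4 bears a hydrogen and is joined to C8 by the double bond of the ring. C8 bears the trifluoromethyl group and is bonded to O7, which closes the ring back to C1.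

Now read the right side. You have one molecule on each side of the arrow, with the same atoms. The ring is open, and a chain runs from silicon through C1 and C4 to C8. C1-C4 rises to a double bond, drawn trans, with the silicon group and C8 on opposite sides. O7-C8 rises to a double bond, and O7 ends as a carbonyl oxygen. C8-C4 drops to a single bond. The stereocentre at C1 is gone.

Along the path you watch the bond that breaks, O7-C1. Two conventions come in here. Barriers are counted from the minimum at the reactant end of the path; unless something else is named they are given in electronic energy, in the gas phase, at B3LYP-D3(BJ)/def2-SVP. Charges are IAO charges and bond orders are Wiberg bond orders in the IAO basis.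

Put your eye on O7-C1 and on the energy beside it. 3% into the stretch of the path in which the bonds change, the electronic energy at B3LYP-D3(BJ)/def2-SVP in the gas phase stands at 12.5 kcal/mol above the minimum at the reactant end of the path; O7-C1 is 1.67 Å long (bond order 0.84).

Where does the transition state lie? The transition state lies at 53% of the stretch of the path in which the bonds change.

Read O7-C1 again at that spot. 53% into the stretch of the path in which the bonds change, the electronic energy at B3LYP-D3(BJ)/def2-SVP in the gas phase stands at 25.5 kcal/mol above the minimum at the reactant end of the path; O7-C1 is 2.02 Å long (bond order 0.51).

The point at 53% of that stretch is not the path's end: its energy stands 53.2 kcal/mol above the minimum at the product end of the path. The step comes out with a -27.7 kcal/mol reaction energy in electronic energy between the minima at the two ends of the path at B3LYP-D3(BJ)/def2-SVP in the gas phase.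

How high is the barrier? The calculation gives a 25.5 kcal/mol barrier in electronic energy above the minimum at the reactant end of the path at B3LYP-D3(BJ)/def2-SVP in the gas phase. Beside it stands a 28.3 kcal/mol barrier in electronic energy above the minimum at the reactant end of the path at ωB97M-V/def2-TZVP//B3LYP-D3(BJ)/def2-SVP in the gas phase.

Is this transition state early, central or late? Judged by how far the bond change has come at the transition state, 47% (under 40% early, over 60% late), the transition state is central; the per cent of the stretch says where it lies on the way, which is another measure.

And where does O7-C1 reach the middle of its change? O7-C1 reaches half of its change at 55% of the stretch of the path in which the bonds change.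

As for the overall form of the profile, the path has a single stage.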